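The bonds to be made in `[CH3:1][OH:4].C[C@H](c1ccccc1F)[CH:2]=[O:5]>>[CH2:1]=[O:4].C[C@H](c1ccccc1F)[CH2:2][OH:5]` are H1-C2 and H4-O5, and those to be broken are H1-C1 and O4-H4. As drawn, from left to right, this step is an uncatalysed transfer of two hydrogens from an alcohol to a carbonyl group.

The alcohol is methanol, `[CH3:1][OH:4]`. Its carbon, C1, carries three hydrogens, H1 among them, and its oxygen, O4, carries H4. The carbonyl partner is the aldehyde `C[C@@H]([CH:2]=[O:5])c1ccccc1F`. Its carbonyl carbon, C2, is doubly bonded to O5, carries one hydrogen and is joined to a neighbouring carbon that bears a methyl group, a hydrogen and an ortho-fluorophenyl group. That neighbouring carbon is a stereocentre; it carries no label, takes part in none of the bond changes, and has its configuration drawn unchanged on both sides. The benzene ring has six carbons, with fluorine on the ring carbon next to the one that carries the side chain. All the species are neutral as drawn.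

H1 passes from carbon to carbon, from C1 to C2, and H4 passes from oxygen to oxygen, from O4 to O5. No bond between heavy atoms of the two molecules forms or breaks; hydrogens are all that pass between them. C1-O4 rises to a double bond and C2-O5 drops to a single bond, and these two bonds change in order alone. The products are formaldehyde, `[CH2:1]=[O:4]`, in which C1 bears two hydrogens, and the alcohol `C[C@@H]([CH2:2][OH:5])c1ccccc1F`, in which C2 bears two hydrogens and O5 is a hydroxyl oxygen carrying the former H4.

On geometries from B3LYP-D3(BJ)/def2-SVP throughout: electronic energies in the gas phase, with barriers from the separated molecules. This step's barrier reads 21.6 kcal/mol at B3LYP-D3(BJ)/def2-SVP and 30.2 kcal/mol at ωB97M-V/def2-TZVP, a move by +8.6 kcal/mol. For that change the class's median is +9.1 kcal/mol over 75 steps computed alike; eight of ten lie between +8.6 kcal/mol and +9.8 kcal/mol; this step lies at the lower edge of that span. Add the class's median to a barrier at B3LYP-D3(BJ)/def2-SVP: in eight of ten or more of these steps the sum lay within 0.7 kcal/mol of the barrier at ωB97M-V/def2-TZVP; on a next step of the class allow for as much. For this step too the sum came within the allowance: 30.7 kcal/mol, 0.5 kcal/mol from its barrier at ωB97M-V/def2-TZVP; with nothing added the two barriers lie 8.6 kcal/mol apart; this step is one of the 75 steps counted.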